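`FC(F)(F)[C:9]#[N+:3][O-:6].CC/[CH:7]=[CH:8]\C`

Two new bonds have to be made: C9-C7 forms and O6-C8 forms. No bond of the drawn structures is cut outright. The partners are `FC(F)(F)[C:9]#[N+:3][O-:6]`, in which C9 carries a trifluoromethyl group and is joined through N3 to O6, and the alkene `CC/[CH:7]=[CH:8]\C`, in which C7 carries an ethyl group and C8 a methyl group.

What happens to the bonds that are already there? C9-N3 drops to a double bond, and C7-C8 drops to a single bond. The product `CC[C@@H:7]1[C:9](C(F)(F)F)=[N:3][O:6][C@@H:8]1C` is a ring in which C7 sits next to C9 and C8 next to O6. At the saddle point the reacting atoms C9, N3, O6, C8 and C7 form a ring of five atoms.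

How high does this saddle point lie? That question has an answer only when it is said which energy is meant and from where it is counted. In what comes next, energies are given in electronic energy at ωB97M-V/def2-TZVP//B3LYP-D3(BJ)/def2-SVP in the gas phase, unless something else is named, and a barrier is counted from the separated molecules.

With that convention fixed, the calculation finds a barrier of 10.8 kcal/mol in electronic energy above the separated molecules at ωB97M-V/def2-TZVP//B3LYP-D3(BJ)/def2-SVP in the gas phase.

What do other levels of theory give for the very same geometries? Set side by side, the barrier in electronic energy above the separated molecules in the gas phase, always with the saddle point and the minima on both sides as optimised at B3LYP-D3(BJ)/def2-SVP, comes to 5.8 kcal/mol at B3LYP-D3(BJ)/def2-SVP, 11.4 kcal/mol at B3LYP/6-31G(d), 10.0 kcal/mol at M06-2X/6-311+G(d,p) and 10.8 kcal/mol at ωB97M-V/def2-TZVP.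

How does each of these stand against the level at which the geometries were optimised? For one of them, going from B3LYP-D3(BJ)/def2-SVP to B3LYP/6-31G(d)//B3LYP-D3(BJ)/def2-SVP, in electronic energy in the gas phase, raises the barrier, counted from the separated molecules, by 5.6 kcal/mol. For another, going from B3LYP-D3(BJ)/def2-SVP to M06-2X/6-311+G(d,p)//B3LYP-D3(BJ)/def2-SVP, in electronic energy in the gas phase, raises the barrier, counted from the separated molecules, by 4.1 kcal/mol.

What does a surrounding medium do to the number? Two solvents are treated, each with two continuum models. For acetonitrile in one model, going from the gas phase to a conductor-like polarizable continuum model of acetonitrile at B3LYP-D3(BJ)/def2-SVP, in electronic energy, moves the barrier, counted from the separated molecules, by 0.8 kcal/mol, which counts as about the same. In the other model of the same solvent, going from the gas phase to the SMD (solvation model based on density) continuum model of acetonitrile at B3LYP-D3(BJ)/def2-SVP, in electronic energy, raises the barrier, counted from the separated molecules, by 1.1 kcal/mol.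

And toluene? Here going from the gas phase to a conductor-like polarizable continuum model of toluene at B3LYP-D3(BJ)/def2-SVP, in electronic energy, moves the barrier, counted from the separated molecules, by 0.5 kcal/mol, which counts as about the same. With the other model of toluene, going from the gas phase to the SMD (solvation model based on density) continuum model of toluene at B3LYP-D3(BJ)/def2-SVP, in electronic energy, raises the barrier, counted from the separated molecules, by 1.3 kcal/mol.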